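In `C[Si](C)(C)O[C:2](=[CH2:3])[O:8][CH2:7]/[CH:9]=[CH:5]/C(F)(F)F` the carbon C2 carries three things: a double bond to the methylene carbon C3, a trimethylsilyloxy group and the oxygen O8. O8 is bonded to the methylene carbon C7, C7 is bonded to C9, and C9 is double-bonded to C5, the carbon that bears the trifluoromethyl group. The trifluoromethyl group thus stands on a reacting atom, and the trimethylsilyloxy group stands on C2, next to both C3 and O8. C3 carries two hydrogens and no other substituent.

The change as drawn is `C[Si](C)(C)O[C:2](=[CH2:3])[O:8][CH2:7]/[CH:9]=[CH:5]/C(F)(F)F>>C[Si](C)(C)O[C:2]([CH2:3][C@H:5](C(F)(F)F)[CH:9]=[CH2:7])=[O:8]`. C3-C5 forms and O8-C7 breaks. In the same step, C2-O8 rises to a double bond, C7-C9 rises to a double bond, C3-C2 drops to a single bond and C9-C5 drops to a single bond. The result is `[CH2:7]=[CH:9][C@H:5]([CH2:3][C:2](=[O:8])O[Si](C)(C)C)C(F)(F)F`, a trimethylsilyl ester whose C5 bears the trifluoromethyl group, the vinyl group made of C9 and C7, and the methylene carbon C3.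

Two paths connect these structures, and they make and break the very same bonds. They go by the names chair and boat. At the saddle point of the one, the six atoms of the ring in which the bonds form and break lie roughly as in the chair form of cyclohexane; at that of the other, they lie roughly as in the boat form.

From the structures, the forecaster expected that the chair path would have the lower barrier. The forecaster reasoned that a chair would keep the two partial bonds staggered and would give the trifluoromethyl group on C5 a pseudoequatorial place. It reasoned that the boat would push this group toward the C2 end and eclipse the developing carbonyl oxygen and the trimethylsilyloxy group. The forecaster argued that the boat would suffer from eclipsed bonds and from a flagpole-type contact between the vinylic carbon C9 and the silyloxy substituent. The forecaster thought that the unsubstituted C3 would offer the boat no compensation. The forecaster judged that the chair would lie clearly below the boat, by a gap typical of rearrangements with a large terminal substituent.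

Here the level is ωB97M-V/def2-TZVP//B3LYP-D3(BJ)/def2-SVP in the gas phase, energies are told in electronic energy and a barrier is measured from the reactant at its lowest located minimum, save where something else is named. On the order of the two paths, the blind forecast that the chair path would have the lower barrier holds: the barrier in electronic energy above the reactant at its lowest located minimum at ωB97M-V/def2-TZVP//B3LYP-D3(BJ)/def2-SVP in the gas phase on the boat path, 27.8 kcal/mol, is higher than that on the chair path, 24.7 kcal/mol. The blind forecast of 5.0 kcal/mol for the gap by which the chair path would lie below the other, both barriers taken in electronic energy above the reactant at its lowest located minimum at ωB97M-V/def2-TZVP//B3LYP-D3(BJ)/def2-SVP in the gas phase, came out 1.9 kcal/mol too large, which counts as a hit.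

Between the two saddle points, the barrier in electronic energy above the reactant at its lowest located minimum at ωB97M-V/def2-TZVP//B3LYP-D3(BJ)/def2-SVP in the gas phase of the boat path lies 3.1 kcal/mol above that of the chair path, and the chair path is favoured over the boat path, of the paths computed. At the product end, the reaction energy in electronic energy between the reactant and the product, each at its lowest located minimum at ωB97M-V/def2-TZVP//B3LYP-D3(BJ)/def2-SVP in the gas phase on the chair path, -36.1 kcal/mol, and that on the boat path, -35.3 kcal/mol, are about the same.

The next question concerns the transition states themselves and how far the changing bonds have come in each. For this progress, by bond order is meant the Wiberg bond order in the IAO basis, at B3LYP-D3(BJ)/def2-SVP. Along the reaction coordinate, the transition state is early in both paths. The two paths are about the same in the mean share of their change in bond order that the two forming and breaking bonds have made, the share of its change in bond order that C3-C5 has made and the share of its change in bond order that O8-C7 has made, all at the transition state. Synchronicity is the next quantity to set side by side: the synchronicity at the chair transition state, 0.77, is larger than that at the boat transition state, 0.69. On the two bonds of the boat path, at the boat transition state, O8-C7 is further along than C3-C5.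

A second pair of barriers belongs to the level of the geometries themselves, and there the barrier in electronic energy above the reactant at its lowest located minimum at B3LYP-D3(BJ)/def2-SVP in the gas phase on the chair path, 21.5 kcal/mol, is lower than that on the boat path, 23.9 kcal/mol.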